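On the drawing `O=C1CC[N+:2](=[CH2:6])[N-:9]1.C[C:1]#[C:7]Br>>C[C:1]1=[C:7](Br)[CH2:6][N:2]2CCC(=O)[N:9]21`, N9 carries the formal negative charge and has the carbonyl carbon of the five-membered ring directly beside it. N2, next to N9 in that ring, carries the formal positive charge, bears a ring methylene group and holds C6, a methylene end outside the ring, through a double bond. On the alkyne, C1 bears a methyl group and C7 bears a bromine. As drawn, from left to right, this step is a 1,3-dipolar cycloaddition of an azomethine imine to an alkyne. Two bonds form: C6-C7 and N9-C1. C6-N2 drops to a single bond, and C7-C1, drawn triple in the alkyne, is drawn double in the product. In `C[C:1]1=[C:7](Br)[CH2:6][N:2]2CCC(=O)[N:9]12` a new five-membered ring of C1, C7, C6, N2 and N9 shares N2 and N9 with the old ring; C1 now holds the methyl group and N9, C7 holds the bromine and C6, and both formal charges are gone. Both barriers are electronic energies in the gas phase, counted from the separated molecules, on geometries from B3LYP-D3(BJ)/def2-SVP. From M06-2X/def2-TZVP to ωB97M-V/def2-TZVP this step's barrier goes from 10.1 kcal/mol to 8.6 kcal/mol: by -1.5 kcal/mol. In its class 392 steps are computed alike, median move -1.1 kcal/mol; between -1.6 kcal/mol and -0.5 kcal/mol fall eight of ten moves: this step lies inside that span. Take the barrier at M06-2X/def2-TZVP of a next step computed alike and add the median of its class; the barrier at ωB97M-V/def2-TZVP should lie within 0.6 kcal/mol of that: in the class itself that held for eight of ten or more of the steps. By themselves this step's two barriers differ by 1.5 kcal/mol; adding the median gives 9.0 kcal/mol and leaves 0.4 kcal/mol: within the allowance. The 392 steps counted include this step.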